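`N#CC[C:9]#[N+:7][S-:3].CC/[CH:4]=[CH:1]/C=O>>CC[C@@H:4]1[S:3][N:7]=[C:9](CC#N)[C@H:1]1C=O`

`FC(F)[C:9]#[N+:7][S-:3].CC/[CH:4]=[CH:1]/C=O>>CC[C@@H:4]1[S:3][N:7]=[C:9](C(F)F)[C@H:1]1C=O`

One class holds both reactions shown: taken from left to right as drawn, either one is a 1,3-dipolar cycloaddition of a nitrile sulfide to an alkene.

The cyanomethyl member and the difluoromethyl member differ in one group, the substituent on C9: a cyanomethyl group in the first, a difluoromethyl group in the second. The left-hand side of each reaction holds two separate molecules. One is the nitrile sulfide, an open chain in which C9 is triple-bonded to N7 and N7 is bonded to S3, with a formal positive charge on N7 and a formal negative charge on S3. The other, the same in both members, is an unsaturated aldehyde with a double bond C1-C4; C1 bears the aldehyde group and C4 the ethyl group. The right-hand side holds one molecule, a five-membered ring of S3, N7, C9, C1 and C4, with no formal charges. Two new bonds appear there: C9-C1 forms and S3-C4 forms. C1-C4 drops to a single bond, and C9-N7 passes from a triple to a double bond. On both sides the changed group sits on C9, one of the atoms whose bonds change; on the right-hand side C9 is a ring carbon between N7 and C1. The cyano group of the cyanomethyl member stands one carbon away from C9, and the two fluorines of the difluoromethyl member stand on the carbon attached to C9.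

The four numbers rest on the structures optimised at B3LYP-D3(BJ)/def2-SVP; the reaction energies compared are electronic ones, for the gas phase; which member has the lower, that is the more negative, reaction energy is said only for differences above 1.0 kcal/mol; for both members the reaction energy is taken between the separate, relaxed molecules of the two sides, right-hand side less left-hand side.

The reaction energies at B3LYP-D3(BJ)/def2-SVP are -47.3 kcal/mol (the cyanomethyl member) and -49.1 kcal/mol (the difluoromethyl member): the difluoromethyl member is lower in reaction energy by 1.8 kcal/mol.

Taken at B3LYP-D3(BJ)/def2-TZVP, the reaction energy is -43.1 kcal/mol in the cyanomethyl member's case and -44.3 kcal/mol in the difluoromethyl member's: the difluoromethyl member is lower in reaction energy by 1.2 kcal/mol.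

On paper, the difluoromethyl member's reaction forwards and the cyanomethyl member's backwards add up to an exchange, whose energy is the difluoromethyl member's reaction energy less the cyanomethyl member's.

On going from B3LYP-D3(BJ)/def2-SVP to B3LYP-D3(BJ)/def2-TZVP the reaction energy of the cyanomethyl member shifts by +4.2 kcal/mol, the one of the difluoromethyl member by +4.8 kcal/mol; the difference was -1.8 kcal/mol and becomes -1.2 kcal/mol: a change of 0.6 kcal/mol.

In this class, where 1,131 pairs of 621 reactions are counted, signs aside, the median is 3.6 kcal/mol for a reaction energy's shift and 0.5 kcal/mol for a difference's change, and 1.1 kcal/mol bounds the change in eight pairs out of ten; ranking is possible at B3LYP-D3(BJ)/def2-SVP for 879 pairs: at B3LYP-D3(BJ)/def2-TZVP the ranking comes out the same in 820, opposite in none, too close to call in 59; this pair was itself counted.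

Given a further pair from this class, take the difference at B3LYP-D3(BJ)/def2-TZVP to be its value at B3LYP-D3(BJ)/def2-SVP: within 1.1 kcal/mol of that value eight times out of ten; of the 879 ranked pairs the ranking survives in 820; for a single reaction energy the median shift is 3.6 kcal/mol, two times the difference's 0.5 kcal/mol or more; agreement between the two settings is counted; the accuracy of either level is a separate matter.

For this pair the rule is off by 0.6 kcal/mol, a miss within the 1.1 kcal/mol that covers eight pairs in ten; the difluoromethyl member stays the lower member, at B3LYP-D3(BJ)/def2-SVP and at B3LYP-D3(BJ)/def2-TZVP.

How often such an estimate holds was counted on some computed cases of the class; for further cases it may hold less often.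

For steps of this kind the more reliable ωB97M-V/def2-TZVP puts the reaction energy about 11 kcal/mol lower than B3LYP-D3(BJ)/def2-TZVP does.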